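Notes to self, starting from the drawing, before any numbers: `C[S@@:9](=[O:6])[C@@:1](C)(CCc1ccco1)[CH3:8]`. S9 carries a methyl group and O6, and its remaining bond goes to C1. C1 holds no hydrogen of its own. Its four neighbours are S9, a methyl group, C8 (a second methyl group, which carries H8) and a two-carbon chain ending in a furan ring.

The whole step as drawn: `C[S@@:9](=[O:6])[C@@:1](C)(CCc1ccco1)[CH3:8]>>C[S:9][OH:6].C[C:1](CCc1ccco1)=[CH2:8]`. On the right, S9 keeps its methyl group, and O6 carries the former H8. The other molecule is an alkene. Reading the two sides, H8-O6 forms, H8-C8 breaks and C1-S9 breaks, while C8-C1 rises to a double bond and S9-O6 drops to a single bond.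

The step drawn here, read from left to right, is a sulfoxide syn elimination.

The forecaster reasoned that the hydrogen transfer and the carbon-sulfur cleavage would have to advance in one motion. It thought this coupling would cost energy. It also thought the substituents on C1 should ease the cleavage somewhat, compared with simple secondary systems. For the overall energy, the forecaster reasoned that a carbon-sulfur and a carbon-hydrogen bond would be traded for a carbon-carbon pi bond and an oxygen-hydrogen bond. It expected that trade to be uphill in electronic energy.

Now the actual climb, and one convention for everything below: unless the sentence names something else, read every energy as electronic energy at ωB97M-V/def2-TZVP on geometries from B3LYP-D3(BJ)/def2-SVP in the gas phase and every barrier as measured from the reactant at its lowest located minimum. The saddle point of this step stands at a barrier of 34.3 kcal/mol above the reactant at its lowest located minimum, in electronic energy at ωB97M-V/def2-TZVP//B3LYP-D3(BJ)/def2-SVP in the gas phase.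

The blind forecast of 30.0 kcal/mol for the barrier in electronic energy above the reactant at its lowest located minimum at ωB97M-V/def2-TZVP//B3LYP-D3(BJ)/def2-SVP in the gas phase proved 4.3 kcal/mol too low.

How much does that figure depend on the method? Keep every structure and swap only the energy evaluation: with the saddle point and the minima on both sides kept as optimised at B3LYP-D3(BJ)/def2-SVP, the barrier in electronic energy above the reactant at its lowest located minimum in the gas phase comes to 23.2 kcal/mol at B3LYP-D3(BJ)/def2-SVP, 25.8 kcal/mol at B3LYP-D3(BJ)/6-31G(d), 29.3 kcal/mol at M06-2X/6-311+G(d,p), 30.3 kcal/mol at PBE0-D3(BJ)/def2-TZVP and 34.3 kcal/mol at ωB97M-V/def2-TZVP.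

Now the shifts, one at a time. Keeping the functional and swapping the basis set, with B3LYP-D3(BJ)/def2-SVP as the reference, B3LYP-D3(BJ)/6-31G(d)//B3LYP-D3(BJ)/def2-SVP gives a barrier, counted from the reactant at its lowest located minimum, that is 2.6 kcal/mol higher, in electronic energy in the gas phase. Changing functional and basis set, with B3LYP-D3(BJ)/def2-SVP as the reference, M06-2X/6-311+G(d,p)//B3LYP-D3(BJ)/def2-SVP gives a barrier, counted from the reactant at its lowest located minimum, that is 6.1 kcal/mol higher, in electronic energy in the gas phase. The remaining hybrid functional comes next: with B3LYP-D3(BJ)/def2-SVP as the reference, PBE0-D3(BJ)/def2-TZVP//B3LYP-D3(BJ)/def2-SVP gives a barrier, counted from the reactant at its lowest located minimum, that is 7.1 kcal/mol higher, in electronic energy in the gas phase.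

Where does the step lead?

The path shows a reaction energy of 10.3 kcal/mol between the minima at the two ends of the path, in electronic energy at ωB97M-V/def2-TZVP//B3LYP-D3(BJ)/def2-SVP in the gas phase.

Its geometry level gives a reaction energy of 1.9 kcal/mol between the minima at the two ends of the path, in electronic energy at B3LYP-D3(BJ)/def2-SVP in the gas phase.

The calculation also finds a reaction energy of 17.8 kcal/mol between the separate, relaxed molecules of the two sides, in electronic energy at ωB97M-V/def2-TZVP//B3LYP-D3(BJ)/def2-SVP in the gas phase.

The blind forecast of 10.0 kcal/mol for the reaction energy in electronic energy between the separate, relaxed molecules of the two sides at ωB97M-V/def2-TZVP//B3LYP-D3(BJ)/def2-SVP in the gas phase proved 7.8 kcal/mol too low.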